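`CC[S+:8]([CH2:2][CH3:4])[CH-:3]c1ccc(F)cc1`

S8 carries the formal positive charge and three groups: a plain ethyl group, a second ethyl group attached through its methylene carbon C2, and C3. C3 is the ylide carbon, with the formal negative charge, one hydrogen and a para-fluorophenyl ring. C4 is the methyl end of the labelled ethyl group, and H4 is one of its three hydrogens. The step as drawn is `CC[S+:8]([CH2:2][CH3:4])[CH-:3]c1ccc(F)cc1>>[CH2:4]=[CH2:2].CC[S:8][CH2:3]c1ccc(F)cc1`. As drawn, from left to right, this step is an alpha',beta elimination of a free sulfonium ylide over five centres, the ylide carbon taking the beta hydrogen, giving an alkene and a sulfide. One neutral molecule, with its two opposite formal charges on the neighbouring atoms S8 and C3, splits into two molecules, `[CH2:4]=[CH2:2]` and `CC[S:8][CH2:3]c1ccc(F)cc1`. H4-C4 breaks and H4-C3 forms, which carries H4 from the methyl end over to the ylide carbon. C2-S8 breaks, which detaches the labelled two-carbon unit from sulfur. C4-C2 rises to a double bond. The new small molecule is ethene, with C4 and C2 each now a methylene end. In the sulfide, C3 now bears two hydrogens, and S8 has lost its formal charge and holds two carbons.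

Electronic energies in the gas phase, barriers from the reactant at its lowest located minimum; both levels on geometries from B3LYP-D3(BJ)/def2-SVP. Between M06-2X/def2-TZVP and ωB97M-V/def2-TZVP this step's barrier moves by +1.2 kcal/mol: from 21.3 kcal/mol to 22.5 kcal/mol. Among the 62 steps of its class computed alike the median move is +1.0 kcal/mol; between +0.7 kcal/mol and +1.2 kcal/mol lie eight of ten: this step lies at the upper edge of that span. On a next step computed alike the M06-2X/def2-TZVP barrier and the class's median together estimate the barrier that ωB97M-V/def2-TZVP would give, allowance 0.3 kcal/mol: for eight of ten or more of the counted steps the allowance was enough. Before anything is added, this step's two barriers stand 1.2 kcal/mol apart; the sum comes to 22.3 kcal/mol with the median, 0.2 kcal/mol away: within the allowance. This step does not belong to the 62 steps counted.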